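In `C/[N:8]=[CH:3]/[CH:1]=[CH:6]\[O:5][C:2](=O)C1CCC1>>C[N:8](/[CH:3]=[CH:1]\[CH:6]=[O:5])[C:2](=O)C1CCC1`, the reactant has a methyl group on N8 and a cyclobutane ring on the carbonyl carbon C2, and that carbonyl carbon is tied to O5. As drawn, from left to right, this step is a 1,5-shift of an acyl group from oxygen to nitrogen. The reactant is an imine at one end and an enol ester at the other. The carbons C3, C1 and C6 form the chain between N8 and O5, and each of them carries one hydrogen. Its double bonds are N8-C3 and C1-C6. The product is an amide, with N8 bonded to the methyl group, the carbonyl carbon C2 and the chain carbon C3. At the far end of the chain, C6 and O5 make up an aldehyde. C2 passes from O5 to N8: N8-C2 forms and O5-C2 breaks. Along the chain, C3-C1 rises to a double bond and C6-O5 rises to a double bond. N8-C3 drops to a single bond and C1-C6 drops to a single bond. A barrier is counted from the reactant at its lowest located minimum; one level serves throughout, B3LYP-D3(BJ)/def2-SVP, and the energies are electronic; the geometries are those optimised in the gas phase, and a solvent model enters by single-point energies on them. From the gas phase to a conductor-like polarizable continuum model of toluene this step's barrier goes from 11.3 kcal/mol to 10.3 kcal/mol: the change of medium shifts the barrier by -1.0 kcal/mol. With 155 steps of this class counted, the same change of medium shifts the barrier by -0.9 kcal/mol in the median, and by -1.5 kcal/mol to -0.2 kcal/mol in eight of ten; this step, itself counted, lies within that span. With a further step of the class in view, the class's rule gives that step's barrier in the conductor-like model of toluene as the one in the gas phase less 0.9 kcal/mol; the margin that goes with the estimate is 0.7 kcal/mol (so far does the span reach from its median); the margin takes up the spread of the shift: how near a continuum model comes to a real solvent is another matter; more than half of the median shift is margin here (0.7 kcal/mol of 0.9 kcal/mol): the direction carries to a further step, the size much less so. Worked through for this step, 11.3 kcal/mol less 0.9 kcal/mol equals 10.4 kcal/mol; the calculation in the conductor-like model of toluene gives 10.3 kcal/mol; the gap, 0.1 kcal/mol, lies inside the margin; had nothing been taken off, 1.0 kcal/mol would lie between the two.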